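`C[C:4]#[N+:8][CH-:2][C:6](C(F)F)=[CH2:9]`

A methyl group sits on C4 and a difluoromethyl group on C6 in `C[C:4]#[N+:8][CH-:2][C:6](C(F)F)=[CH2:9]>>C[C:4]1=[N:8][CH:2]=[C:6](C(F)F)[CH2:9]1`. As drawn, from left to right, this step is a 1,5-electrocyclisation of a C-vinyl nitrile ylide.

What is the reactant? The reactant `[CH2:9]=[C:6]([CH-:2][N+:8]#[C:4]C)C(F)F` is an open chain with no ring in it. Its methyl carbon is joined to C4, and C4 is joined to N8 by a triple bond. N8 carries the formal positive charge and is bonded to C2. C2 bears one hydrogen and carries the formal negative charge. C2 is bonded to C6, and C6 holds the difluoromethyl group and a double bond to C9. C9 is a methylene end with two hydrogens.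

Which atoms meet? The chain from C4 through N8, C2 and C6 to C9 holds five atoms, and C4 and C9 stand at its two ends. Between these two ends the new bond C4-C9 forms. It is the one bond on the drawn structures that has no counterpart in the reactant.

What becomes of the multiple bonds? C6-C9 drops to a single bond, and C2-C6 rises to a double bond. C4-N8, a triple bond in the reactant, is drawn as a double bond in the product.

What is new in the product? The product `C[C:4]1=[N:8][CH:2]=[C:6](C(F)F)[CH2:9]1` is a neutral five-membered ring, closed by C4-C9, with the formal charges on N8 and C2 gone. In this ring C4 bears the methyl group, C6 the difluoromethyl group, C2 one hydrogen and C9 two hydrogens.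

Geometries from B3LYP-D3(BJ)/def2-SVP; on them electronic energies in the gas phase, barriers from the reactant at its lowest located minimum. This step's barrier is 13.6 kcal/mol at B3LYP-D3(BJ)/def2-SVP and 10.2 kcal/mol at ωB97M-V/def2-TZVP: it moves by -3.4 kcal/mol. Eight of ten of the 65 steps of its class computed alike show a move between -3.4 kcal/mol and -2.3 kcal/mol, with a median of -2.7 kcal/mol: this step lies at the lower edge of that span. The barrier at B3LYP-D3(BJ)/def2-SVP with the class's median added came within 0.7 kcal/mol of the barrier at ωB97M-V/def2-TZVP in eight of ten or more of these steps: allow for as much on a next step of the class. On this step itself 13.6 kcal/mol with the median added gives 10.9 kcal/mol, 0.7 kcal/mol from the 10.2 kcal/mol at ωB97M-V/def2-TZVP: within that allowance; without the median added the miss is 3.4 kcal/mol; this step is one of the 65 steps counted.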